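`CC(C)([C:2](O)=[O:7])[CH:3]([NH2:5])[CH3:1]`

The bonds that change in this case lie in a ring of six atoms: C1, C2, O7, H5, N5 and C3. In the reactant `CC(C)([C:2](O)=[O:7])[CH:3]([NH2:5])[CH3:1]` the methyl carbon C1 is attached to C3, which also bears the amino nitrogen N5, and N5 carries H5. Between C3 and the carboxyl carbon C2 stands a quaternary carbon with two methyl groups, which is not itself part of the ring. In the product `[H]/[N:5]=[CH:3]/C(C)(C)[C:2](O)([OH:7])[CH3:1]` the methyl group is found on C2, and the former H5 is found on O7. Read off the drawn structures, two bonds form, C1-C2 and O7-H5, and two bonds break, C3-C1 and N5-H5. In the same step C3-N5 rises to a double bond and C2-O7 drops to a single bond, so that an amino acid becomes an imine with two hydroxyl groups on C2.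

The drawing settles what changes and leaves several things open. Where on the path does the transition state lie? Does the methyl group leave C3 while H5 is still on nitrogen, or do the carbon and the hydrogen move in the same part of the path? How high is the barrier for a methyl group handed from one carbon to another?

Two conventions are needed for what comes next: charges are IAO charges and bond orders are Wiberg bond orders in the IAO basis, and unless something else is named, an energy here is an electronic energy at B3LYP-D3(BJ)/def2-SVP in the gas phase, and a barrier is counted from the minimum at the reactant end of the path.

The place to look at is the top of the profile, where the methyl carbon stands between its old and its new partner and H5 stands between nitrogen and oxygen. In the calculation, at 59% of the stretch of the path in which the bonds change the electronic energy at B3LYP-D3(BJ)/def2-SVP in the gas phase is 74.8 kcal/mol above the minimum at the reactant end of the path, with C1-C2 at 2.05 Å (bond order 0.50), O7-H5 at 1.57 Å (0.18), C3-C1 at 2.41 Å (0.23), N5-H5 at 1.08 Å (0.70). On the location of the saddle point, the transition state lies at 59% of the stretch of the path in which the bonds change. Regarding the sequence of carbon and hydrogen, along the path C3-C1 changes before N5-H5, and along the path N5-H5 and O7-H5 change together. How C1-C2 is placed relative to the other three bonds is a matter on which only the values at the individual points speak.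

What remains is the product end of the stretch, where the question is whether H5 has arrived on O7 and what is left of the contact between the methyl carbon and C3. There, at 99% of the stretch of the path in which the bonds change the electronic energy at B3LYP-D3(BJ)/def2-SVP in the gas phase is 37.3 kcal/mol above the minimum at the reactant end of the path, with C1-C2 at 1.67 Å (bond order 0.92), O7-H5 at 1.00 Å (0.72), C3-C1 at 2.57 Å (0.01), N5-H5 at 1.68 Å (0.15).

The height of the profile is the last quantity to be fixed. The path itself yields a barrier in electronic energy above the minimum at the reactant end of the path at B3LYP-D3(BJ)/def2-SVP in the gas phase that comes to 74.8 kcal/mol. A single-point evaluation on the same geometries returns a barrier in electronic energy above the minimum at the reactant end of the path at ωB97M-V/def2-TZVP//B3LYP-D3(BJ)/def2-SVP in the gas phase that comes to 79.3 kcal/mol.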